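Question: in the reaction `C[C:8]#[N+:9][CH2-:1].NC(=O)[CH:3]=[CH2:4]>>C[C:8]1=[N:9][CH2:1][C@@H:3](C(N)=O)[CH2:4]1`, which bonds change at the reacting atoms, and how high is the barrier?

Answer. The first partner is a nitrile ylide, `[CH2-:1][N+:9]#[C:8]C`. Its chain runs from C8 through N9 to C1. C8 carries the methyl group and is joined to N9 by a triple bond. N9 bears the formal positive charge, and C1, a methylene end, bears the formal negative charge. The second partner is acrylamide, `[CH2:4]=[CH:3]C(N)=O`. Its double bond joins C3, which carries the amide group, to C4, an unsubstituted methylene end. Each partner thus brings one substituted and one unsubstituted carbon: C8 and C1 in the ylide, C3 and C4 in acrylamide.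

The product as drawn, `C[C:8]1=[N:9][CH2:1][C@@H:3](C(N)=O)[CH2:4]1`, shows which end meets which. The substituted C8 is bonded to the unsubstituted C4, and the unsubstituted C1 is bonded to the substituted C3. Three atoms of the ylide and two atoms of acrylamide therefore close a five-membered ring, with C1 between N9 and C3, and C4 between C8 and C3. Two bonds form, C8-C4 and C1-C3, and C4-C3 drops to a single bond. The carbon-nitrogen triple bond of the ylide appears as a double bond in the product, and both formal charges are gone. The methyl group stays on C8, and the amide group stays on C3, which is now a stereocentre. No hydrogen moves, no bond breaks as drawn, and every atom of both partners is in the product. All of these changes belong to one step, so the remaining part of the question is the height of its barrier.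

Each number in a solvent rests on single points at the gas-phase geometries, in electronic energy at B3LYP-D3(BJ)/def2-SVP, and is set against the gas phase; the barrier is counted from the complex of the two partners; up to 0.5 kcal/mol counts as about the same. For this ring closure the calculation gives a barrier of 2.1 kcal/mol in the gas phase. In acetonitrile the conductor-like model raises the barrier by 0.3 kcal/mol and SMD raises it by 1.1 kcal/mol: the first counts as about the same as in the gas phase. In toluene the conductor-like model raises the barrier by 0.2 kcal/mol and SMD raises it by 0.6 kcal/mol: the first counts as about the same as in the gas phase. Between the two solvents in the conductor-like model the barrier differs by 0.1 kcal/mol, which counts as about the same. By charge is meant the IAO charge. The labelled atoms are, as drawn, the methylene end C1, N9 and the methyl-bearing C8 of the ylide, and the amide-bearing C3 and the methylene end C4 of acrylamide; at them C8-C4 and C1-C3 form, and C4-C3 drops to a single bond. Signs aside, the labelled atoms bear about as much charge at the transition state as at the reactant end of the path. Take 100 steps computed alike whose labelled atoms bear about as much charge, signs aside, at the transition state: acetonitrile in the conductor-like model lowers the barrier in 51 of them, leaves it about the same in 33 and raises it in 16; this step is among the 33 with about the same barrier; in SMD acetonitrile raises this step's barrier.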